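How do these two molecules join, and how high is the barrier on the way?

At the saddle point the reacting atoms form a ring of five, and you can pick them all out of the reaction as drawn: `C=C[C:2]#[N+:1][O-:7].COC[CH:6]=[CH2:3]>>C=C[C:2]1=[N:1][O:7][C@H:6](COC)[CH2:3]1`. Three of them come from the nitrile oxide, `C=C[C:2]#[N+:1][O-:7]`, where C2, N1 and O7 make a chain. C2 carries the vinyl group and is drawn with a triple bond to N1. N1 bears a formal plus charge, and O7, at the end of the chain, bears a formal minus charge. The other two come from `[CH2:3]=[CH:6]COC`, where C6 and C3 are the carbons of the double bond. C3 is the methylene end, and C6 bears the methoxymethyl side chain.

Now read across to the product, `C=C[C:2]1=[N:1][O:7][C@H:6](COC)[CH2:3]1`. Each end of the three-atom chain has joined one end of the double bond: C2 is bonded to C3, and O7 is bonded to C6. The product holds a five-membered ring, and walking round it you meet C2, N1, O7, C6 and C3. Two bonds form, C2-C3 and O7-C6, and no bond breaks as drawn. N1-O7 is drawn single on both sides, while the formal charges on N1 and O7 are gone from the product. Look also at the direction of the joining: the oxygen sits on the carbon with the side chain, and the methylene end is bonded to C2. C6 now carries four different groups, namely hydrogen, O7, C3 and the side chain, and it is drawn as a stereocentre. The vinyl group on C2 and the side chain on C6 stand unchanged as drawn.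

How high is the pass between the pair and the product?

Each number in a solvent rests on single points at the gas-phase geometries, in electronic energy at B3LYP-D3(BJ)/def2-SVP, and is set against the gas phase; the barrier is counted from the complex of the two partners; up to 0.5 kcal/mol counts as about the same. For this closing of the ring the calculation gives a barrier of 15.6 kcal/mol in the gas phase. Acetonitrile lowers the barrier by 0.3 kcal/mol in the conductor-like model and lowers it by 0.3 kcal/mol in SMD: both count as about the same as in the gas phase. Toluene lowers the barrier by 0.2 kcal/mol in the conductor-like model and raises it by 0.1 kcal/mol in SMD: both count as about the same as in the gas phase. In the conductor-like model the barrier comes out about the same in acetonitrile and in toluene: 0.1 kcal/mol apart. Charges are IAO charges. The labelled atoms are the five ring atoms as drawn, C2, N1 and O7 of the nitrile oxide and C6 and C3 of its partner, and at them C2-C3 and O7-C6 form, C3-C6 drops to a single bond and C2-N1 drops to a double bond. At the transition state the labelled atoms bear 0.13 e less charge, signs aside, than at the reactant end of the path. Of every 100 steps computed alike whose labelled atoms bear over 0.10 e less charge, signs aside, at the transition state, acetonitrile in the conductor-like model lowers the barrier in 31, leaves it about the same in 36 and raises it in 33: this step is one of the 36 with about the same barrier; in SMD acetonitrile leaves this step's barrier about the same.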